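`C=C[N:1]=[N+:6]=[N-:7].COC(=O)C[C:2]#[CH:9]>>C=C[n:1]1[n:6][n:7][cH:9][c:2]1CC(=O)OC`

`N#CC[N:1]=[N+:6]=[N-:7].COC(=O)C[C:2]#[CH:9]>>COC(=O)C[c:2]1[n:1](CC#N)[n:6][n:7][cH:9]1`

One class holds both reactions shown: taken from left to right as drawn, either one is a 1,3-dipolar cycloaddition of an azide to an alkyne.

Both reactions start from the same alkyne, whose C2 carries a methylene group bearing the methyl ester and whose C9 carries a hydrogen. Its partner on the left-hand side is in each case an azide with the chain N1, N6, N7, where N6 bears a formal positive charge and N7 a formal negative one. The right-hand side of each reaction is one molecule, a triazole with a five-membered ring. The ring runs from N1 through N6, N7 and C9 to C2, and closes back on N1. The right-hand side has two bonds that the left-hand side lacks: N1-C2 and N7-C9. The triple bond C2-C9 is gone, that pair of atoms now being joined by a ring bond, and the formal charges on N6 and N7 are gone as well. The one changed group stands on N1, an atom whose bonds change, on both sides of each reaction. In the vinyl member, the carbon-carbon double bond begins at the carbon on N1; in the cyanomethyl member, a methylene group stands on N1, with the cyano group one atom further off. On the right-hand side, N1 is next to C2, so the changed group and the ester chain stand on neighbouring ring atoms.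

Neither the kind of energy nor the medium changes: each number is an electronic reaction energy in the gas phase; which member has the lower, that is the more negative, reaction energy is said only for differences above 1.0 kcal/mol; the same structures, those optimised at B3LYP-D3(BJ)/def2-SVP, are used at both levels; a reaction energy is, for both members, the difference between the separate, relaxed molecules of the two sides, left-hand side subtracted from right-hand side.

The vinyl member's reaction energy at B3LYP-D3(BJ)/def2-SVP amounts to -73.6 kcal/mol, the cyanomethyl member's to -79.7 kcal/mol; the cyanomethyl member's reaction energy is the lower of the two, by 6.1 kcal/mol.

At B3LYP-D3(BJ)/def2-TZVP the reaction energy of the vinyl member is -65.8 kcal/mol and that of the cyanomethyl member -70.7 kcal/mol; the difference comes to 4.9 kcal/mol, and the lower value belongs to the cyanomethyl member.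

Run the cyanomethyl member's reaction forwards and the vinyl member's backwards, on paper: the energy of that exchange is the cyanomethyl member's reaction energy less the vinyl member's.

Between B3LYP-D3(BJ)/def2-SVP and B3LYP-D3(BJ)/def2-TZVP the shifts in reaction energy are +7.8 kcal/mol for the vinyl member, +9.0 kcal/mol for the cyanomethyl member; the difference was -6.1 kcal/mol and becomes -4.9 kcal/mol: a change of 1.2 kcal/mol.

Within the class (420 counted pairs from 327 reactions), signs aside, the median is 8.3 kcal/mol for a reaction energy's shift and 0.5 kcal/mol for a difference's change, and 0.9 kcal/mol bounds the change in eight pairs out of ten; of 264 pairs with a lower member at B3LYP-D3(BJ)/def2-SVP, that member is still the lower at B3LYP-D3(BJ)/def2-TZVP in 236, the other one in none, and the call is too close in 28; that count includes this pair.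

On a further pair from this class, carry the difference at B3LYP-D3(BJ)/def2-SVP over unchanged; eight times out of ten the difference at B3LYP-D3(BJ)/def2-TZVP lies within 0.9 kcal/mol of that; the lower member stays the lower in 236 of 264 pairs that can be ranked; single reaction energies are shifted at least twice as much, 8.3 kcal/mol against 0.5 kcal/mol in the median; the counts compare one setting with the other and give no verdict on either level.

This pair's own difference changes by 1.2 kcal/mol between the two settings, outside the rule's 0.9 kcal/mol; the cyanomethyl member stays the lower member, at B3LYP-D3(BJ)/def2-SVP and at B3LYP-D3(BJ)/def2-TZVP.

How often such an estimate holds was counted on some computed cases of the class; for further cases it may hold less often.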